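Both starting materials, `CC(=O)[C@H:4]1[CH:7]=[N:6][CH2:3]1` and `CCOC(=O)[C@H:4]1[CH:7]=[N:6][CH2:3]1`, are four-membered rings with one nitrogen. Going round the ring one meets C4, C7, N6 and C3, with a double bond between C7 and N6 and a methylene at C3. The one thing that differs is the group on C4: an acetyl group in one member, an ethoxycarbonyl group in the other. Each group joins the ring through its carbonyl carbon. C4 is itself a reacting atom, and the change sits directly on it.

The reaction is a ring opening, drawn for the acetyl member as `CC(=O)[C@H:4]1[CH:7]=[N:6][CH2:3]1>>CC(=O)/[CH:4]=[CH:7]\[N:6]=[CH2:3]`. C4-C3 breaks, C4-C7 rises to a double bond, N6-C3 rises to a double bond, and C7-N6 drops to a single bond. The ethoxycarbonyl member opens in the same way and gives `C=N/C=C\C(=O)OCC`.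

What should a chemist make of that one change? The forecaster reasoned that a carbonyl group on C4 would take up electron density from the stretched bond at the transition state. It expected the ketone to be the stronger acceptor because the alkoxy oxygen of the ester would feed lone-pair density into its own carbonyl. The forecaster concluded that the acetyl member would have the lower barrier, and it guessed a figure for the gap.

Unless something else is named, an energy here is an electronic energy at ωB97M-V/def2-TZVP on geometries from B3LYP-D3(BJ)/def2-SVP in the gas phase, and a barrier is counted from the reactant at its lowest located minimum. On the order of the two members, the blind forecast that the acetyl member would have the lower barrier holds: the barrier in electronic energy above the reactant at its lowest located minimum at ωB97M-V/def2-TZVP//B3LYP-D3(BJ)/def2-SVP in the gas phase for the ethoxycarbonyl member, 35.9 kcal/mol, is higher than that for the acetyl member, 32.4 kcal/mol. As for the size of the gap, the blind forecast of 1.5 kcal/mol for the gap by which the acetyl member would lie below the other, both barriers taken in electronic energy above the reactant at its lowest located minimum at ωB97M-V/def2-TZVP//B3LYP-D3(BJ)/def2-SVP in the gas phase, came out 2.0 kcal/mol too small, which counts as a hit. Exchange the ethoxycarbonyl group on C4 for the acetyl group, and the barrier in electronic energy above the reactant at its lowest located minimum at ωB97M-V/def2-TZVP//B3LYP-D3(BJ)/def2-SVP in the gas phase of the acetyl member lies 3.5 kcal/mol below that of the ethoxycarbonyl member.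

Now for the transition states themselves. By bond order is meant the Wiberg bond order in the IAO basis, by charge the IAO charge, at B3LYP-D3(BJ)/def2-SVP. The bond to ask about is C4-C3, the one that ties the substituted carbon to the methylene end, and with it the atom at that end: the two members are about the same in the share of its change in bond order that C4-C3 has made and the charge on C3, all at the transition state. The group itself stands on C4, and the next thing to look at is the charge there. In the computed structures, the charge on C4 at the transition state of the acetyl member, -0.21 e, is more positive than that at the transition state of the ethoxycarbonyl member, -0.24 e. On where each saddle point stands along the path, the transition state is central in both members.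

Then comes the open-chain end of the step, where the reaction energy in electronic energy between the separate, relaxed molecules of the two sides at ωB97M-V/def2-TZVP//B3LYP-D3(BJ)/def2-SVP in the gas phase for the ethoxycarbonyl member, -4.1 kcal/mol, is higher than that for the acetyl member, -5.2 kcal/mol. A second pair of barriers closes the comparison: the barrier in electronic energy above the reactant at its lowest located minimum at B3LYP-D3(BJ)/def2-SVP in the gas phase for the ethoxycarbonyl member, 31.6 kcal/mol, is higher than that for the acetyl member, 28.5 kcal/mol.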